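`C[C@@H:3]1[CH:5]=[C:1](Br)[CH2:2][C:9]1=[O:4]>>C/[CH:3]=[CH:5]/[C:1](Br)=[CH2:2].[C-:9]#[O+:4]` is the bromo member, and `C[C@@H:3]1[CH:5]=[C:1](C(F)(F)F)[CH2:2][C:9]1=[O:4]>>C/[CH:3]=[CH:5]/[C:1](C(F)(F)F)=[CH2:2].[C-:9]#[O+:4]` is the trifluoromethyl member. The two reactions shown share their class: either one, taken from left to right as drawn, is a cheletropic loss of carbon monoxide from a cyclic ketone to a diene. One group separates the two: C1 carries a bromine atom in the bromo member and a trifluoromethyl group in the trifluoromethyl member. The left-hand side of each reaction is one molecule, a five-membered ring of C3, C5, C1, C2 and C9, in which C9 is the ketone carbon, bonded to O4, and C3 bears a methyl group. The right-hand side of each holds two molecules: an open-chain diene and carbon monoxide, drawn with a formal negative charge on C9 and a formal positive charge on O4. In both members, C3-C9 and C2-C9 break, so the ring is gone and C9 stands apart from the chain. No bond on the right-hand side joins atoms that are unbonded on the left-hand side. C3-C5 and C1-C2 are single bonds on the left-hand side and double bonds on the right-hand side. C5-C1 is double on the left-hand side and single on the right-hand side. C9-O4 is double on the left-hand side and triple on the right-hand side. The changed group sits on C1 on each side, an atom of both C5-C1 and C1-C2 and next to C2, one end of the broken C2-C9. In the diene, C1 is an inner carbon between C5 and the methylene end C2. Lower means more negative or less positive, and a lower member is named only where the two differ by more than 1.0 kcal/mol; one definition serves both members: right-hand side less left-hand side, taken between the separate, relaxed molecules of the two sides; the four numbers rest on the structures optimised in the gas phase; only the medium changes; the reaction energies stay electronic and at B3LYP-D3(BJ)/def2-SVP. In the gas phase the reaction energy of the bromo member is 26.9 kcal/mol and that of the trifluoromethyl member 28.5 kcal/mol; the two differ by 1.6 kcal/mol, with the bromo member the lower. In a conductor-like polarizable continuum model of toluene, 27.8 kcal/mol is computed as the reaction energy of the bromo member, 29.7 kcal/mol as that of the trifluoromethyl member; the difference comes to 1.9 kcal/mol, and the lower value belongs to the bromo member. The difference, the trifluoromethyl member's reaction energy less the bromo member's, is itself a reaction energy: that of a formal exchange, the trifluoromethyl member's reaction run forwards and the bromo member's run backwards. The shifts from the gas phase to the conductor-like model of toluene are +0.9 kcal/mol (the bromo member) and +1.2 kcal/mol (the trifluoromethyl member); the difference was +1.6 kcal/mol and becomes +1.9 kcal/mol: a change of 0.3 kcal/mol. For 320 pairs from 264 reactions of the class, by size, reaction energies shift by 1.3 kcal/mol in the median and differences change by 0.2 kcal/mol; eight in ten differences change by no more than 0.4 kcal/mol; of 192 pairs with a lower member in the gas phase, that member is still the lower in the conductor-like model of toluene in 178, the other one in none, and the call is too close in 14; that count includes this pair. For a pair of the class that was not counted, take the difference in the conductor-like model of toluene to be its value in the gas phase: within 0.4 kcal/mol of that value eight times out of ten; the lower member stays the lower in 178 of 192 pairs that can be ranked; for a single reaction energy the median shift is 1.3 kcal/mol, two times the difference's 0.2 kcal/mol or more; the counts compare one setting with the other and give no verdict on the continuum model. For this pair the rule is off by 0.3 kcal/mol, a miss within the 0.4 kcal/mol that covers eight pairs in ten; in the gas phase as in the conductor-like model of toluene, the lower reaction energy belongs to the bromo member.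

How often such an estimate holds was counted on some computed cases of the class; for further cases it may hold less often.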